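`CO[C:6]([C:9](C)=[CH2:5])=[CH2:1].FC[CH:3]=[O:4]>>CO[C:6]1=[C:9](C)[CH2:5][O:4][C@H:3](CF)[CH2:1]1`

`C[C:9](=[CH2:5])[C:6](F)=[CH2:1].FC[CH:3]=[O:4]>>C[C:9]1=[C:6](F)[CH2:1][C@H:3](CF)[O:4][CH2:5]1`

The two reactions shown share their class: either one, taken from left to right as drawn, is a hetero-Diels-Alder reaction of a diene with a heterodienophile.

One swap separates the two drawings: the methoxy member carries a methoxy group on C6, and the fluoro member carries a fluorine atom there. Left-hand side, both members: an open-chain diene, with C1 doubly bonded to C6, C6 singly bonded to C9 and C9 doubly bonded to C5, plus an aldehyde whose carbon C3 is doubly bonded to O4 and bears a fluoromethyl group. Right-hand side, both members: one molecule, a six-membered ring running C1, C3, O4, C5, C9, C6 and back to C1. New on the right are C1-C3 and C5-O4, each joining an end of the diene to an end of the aldehyde's double bond. Nothing is cut outright. C1-C6 drops to a single bond, C9-C5 drops to a single bond, and C3-O4 drops to a single bond. C6-C9 rises to a double bond. The swapped group sits directly on C6 on both sides, so it stands on an atom whose bonds change. C6 takes part in neither new bond; it is bonded to C1, an end of the new C1-C3 bond, and C9 stands between it and C5.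

The four numbers rest on the structures optimised at B3LYP-D3(BJ)/def2-SVP; one definition serves both members: right-hand side less left-hand side, taken between the separate, relaxed molecules of the two sides; gas phase and electronic energy are common to the four reaction energies; lower means further towards the negative; at 1.0 kcal/mol or less apart, two reaction energies are too close to call. The reaction energies at B3LYP-D3(BJ)/def2-SVP are -28.0 kcal/mol (the methoxy member) and -31.1 kcal/mol (the fluoro member); the two differ by 3.1 kcal/mol, with the fluoro member the lower. At ωB97M-V/def2-TZVP the methoxy member shows a reaction energy of -26.9 kcal/mol, the fluoro member one of -30.3 kcal/mol; the two differ by 3.4 kcal/mol, with the fluoro member the lower. Run the fluoro member's reaction forwards and the methoxy member's backwards, on paper: the energy of that exchange is the fluoro member's reaction energy less the methoxy member's. The methoxy member's reaction energy shifts by +1.1 kcal/mol between B3LYP-D3(BJ)/def2-SVP and ωB97M-V/def2-TZVP; the fluoro member's shifts by +0.8 kcal/mol: the difference goes from -3.1 kcal/mol to -3.4 kcal/mol, a change of 0.3 kcal/mol. The count for this class covers 1,499 pairs built from 1,358 reactions: this change of level shifts a reaction energy by 1.3 kcal/mol and the difference within a pair by 0.5 kcal/mol, median sizes; in eight pairs out of ten the difference changes by at most 1.3 kcal/mol; of 1,075 pairs with a lower member at B3LYP-D3(BJ)/def2-SVP, that member is still the lower at ωB97M-V/def2-TZVP in 960, the other one in 2, and the call is too close in 113; this pair was itself counted for the class. If a pair is a new one of this class, no correction is applied: the difference at B3LYP-D3(BJ)/def2-SVP is taken over at ωB97M-V/def2-TZVP, and eight times out of ten that misses by 1.3 kcal/mol or less; the lower member stays the lower in 960 of 1,075 pairs that can be ranked; for a single reaction energy the median shift is 1.3 kcal/mol: at least twice a difference's 0.5 kcal/mol; whether either level is right in itself, these counts do not say. This pair's own difference changes by 0.3 kcal/mol between the two settings, within the rule's 1.3 kcal/mol; at B3LYP-D3(BJ)/def2-SVP as at ωB97M-V/def2-TZVP, the lower reaction energy belongs to the fluoro member.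

How often such an estimate holds was counted on some computed cases of the class; for further cases it may hold less often.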